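Start with the left side of `CC(=O)[C@@H:6]1[CH2:7][C:2](c2ccccc2)=[N:3]1>>CC(=O)/[CH:6]=[N:3]\[C:2](c1ccccc1)=[CH2:7]`: a ring of four atoms, C6, C7, C2 and N3. C6 carries the acetyl group and one hydrogen. C2 carries the phenyl ring. C7 is a plain methylene between those two carbons, and N3 has a double bond to C2 and a single bond to C6.

Now read across to the right side. C7-C6 breaks, C7-C2 rises to a double bond, N3-C6 rises to a double bond, and C2-N3 drops to a single bond. The ring is gone, and an open chain stands in its place: the acetyl group hangs on C6, which is double-bonded to N3, and the phenyl ring hangs on C2, which is double-bonded to C7.

As drawn, from left to right, this step is a four-electron ring opening of a 1-azetine.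

The saddle point of this step and the minima on both sides were optimised at B3LYP-D3(BJ)/def2-SVP, and every other level named below is a single point on those geometries. Energies are given in electronic energy at B3LYP-D3(BJ)/def2-SVP in the gas phase, unless something else is named, and a barrier is counted from the reactant at its lowest located minimum.

As a synthetic chemist, I have plain questions for a barrier like this. How high is it at the level of the geometries? How far does the number move when the level changes? And where do the two sides of the step lie relative to each other?

The dispersion term comes up first. At B3LYP-D3(BJ)/def2-SVP, in electronic energy, the D3(BJ) dispersion term lowers the barrier, counted from the reactant at its lowest located minimum, by 1.2 kcal/mol.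

The next level changes both the method and the basis set. In the calculation, going from B3LYP-D3(BJ)/def2-SVP to PBE0-D3(BJ)/def2-TZVP//B3LYP-D3(BJ)/def2-SVP, in electronic energy in the gas phase, raises the barrier, counted from the reactant at its lowest located minimum, by 2.5 kcal/mol.

One level remains. The single points on the same geometries tell us that going from B3LYP-D3(BJ)/def2-SVP to ωB97M-V/def2-TZVP//B3LYP-D3(BJ)/def2-SVP, in electronic energy in the gas phase, raises the barrier, counted from the reactant at its lowest located minimum, by 4.0 kcal/mol.

Now the barriers themselves, in the same order of levels. For this ring opening, on the geometries optimised at B3LYP-D3(BJ)/def2-SVP, the saddle point's and those of the minima on both sides, the barrier in electronic energy above the reactant at its lowest located minimum in the gas phase comes to 33.1 kcal/mol at B3LYP-D3(BJ)/def2-SVP, 34.4 kcal/mol at B3LYP/def2-SVP, 35.6 kcal/mol at PBE0-D3(BJ)/def2-TZVP and 37.1 kcal/mol at ωB97M-V/def2-TZVP.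

The last question concerns the ring and the open chain as relaxed molecules. The calculation gives a reaction energy in electronic energy between the separate, relaxed molecules of the two sides at B3LYP-D3(BJ)/def2-SVP in the gas phase that comes to 1.5 kcal/mol. Beside it stands a reaction energy in electronic energy between the separate, relaxed molecules of the two sides at B3LYP/def2-SVP//B3LYP-D3(BJ)/def2-SVP in the gas phase that comes to 3.9 kcal/mol. The next entry is a reaction energy in electronic energy between the separate, relaxed molecules of the two sides at PBE0-D3(BJ)/def2-TZVP//B3LYP-D3(BJ)/def2-SVP in the gas phase that comes to 6.4 kcal/mol. For the remaining level, the step has a reaction energy in electronic energy between the separate, relaxed molecules of the two sides at ωB97M-V/def2-TZVP//B3LYP-D3(BJ)/def2-SVP in the gas phase that comes to 5.9 kcal/mol.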